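Notes for later. Start with the groups on the reacting atoms in `Cl/[CH:2]=[CH:3]/[CH:9]=[CH2:5].N#C[C:6]#[CH:1]>>N#C[C:6]1=[CH:1][C@H:2](Cl)[CH:3]=[CH:9][CH2:5]1`: C2 carries the chlorine and a hydrogen, C5 is a plain methylene end, C6 carries the cyano group, and C1 carries a lone hydrogen. Between the two chain ends sit C3 and C9, with a hydrogen each.

As drawn, from left to right, this step is a Diels-Alder reaction with an alkyne as the dienophile.

Two bonds form, C5-C6 and C2-C1, and the reacting atoms make a ring of six atoms at the transition state. C5-C9 and C3-C2 each drop to a single bond, C9-C3 rises to a double bond, and C6-C1 goes from triple to double. The product keeps the cyano group on C6 and the chlorine on C2, now a saturated stereocentre.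

How high should the climb be from the structures alone? The forecaster reasoned that an alkyne partner should cost somewhat more than an alkene partner. The forecaster argued that the cyano group should offset this by lowering the alkyne's unoccupied orbital. It reasoned that the chlorine should help mildly. The forecaster concluded that the barrier should sit a bit below that of a parent diene with an unactivated alkyne.

The forecaster reasoned that trading two pi bonds for two sigma bonds should make the step exothermic. It argued that turning an alkyne into an alkene should release extra energy. The forecaster assumed that bare electronic energies should exaggerate this further.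

Now the energies: what follows is electronic energy at ωB97M-V/def2-TZVP on geometries from B3LYP-D3(BJ)/def2-SVP in the gas phase, with each barrier counted from the separated molecules, wherever nothing else is named. The calculation finds a 19.4 kcal/mol barrier at ωB97M-V/def2-TZVP//B3LYP-D3(BJ)/def2-SVP in the gas phase, in electronic energy, above the separated molecules. The blind forecast of 18.0 kcal/mol for the barrier in electronic energy above the separated molecules at ωB97M-V/def2-TZVP//B3LYP-D3(BJ)/def2-SVP in the gas phase came out 1.4 kcal/mol too low, which counts as a hit.

Next, the same structures under other functionals and basis sets: with the saddle point and the minima on both sides kept as optimised at B3LYP-D3(BJ)/def2-SVP, the barrier in electronic energy above the separated molecules in the gas phase comes to 13.9 kcal/mol at B3LYP-D3(BJ)/def2-SVP, 17.6 kcal/mol at M06-2X/6-311+G(d,p), 16.5 kcal/mol at M06-2X/6-31G(d), 18.3 kcal/mol at ωB97X-D/def2-SVP and 19.4 kcal/mol at ωB97M-V/def2-TZVP. Counting from the level that produced the geometries, going from B3LYP-D3(BJ)/def2-SVP to M06-2X/6-31G(d)//B3LYP-D3(BJ)/def2-SVP, in electronic energy in the gas phase, raises the barrier, counted from the separated molecules, by 2.6 kcal/mol. With the bigger basis, going from B3LYP-D3(BJ)/def2-SVP to M06-2X/6-311+G(d,p)//B3LYP-D3(BJ)/def2-SVP, in electronic energy in the gas phase, raises the barrier, counted from the separated molecules, by 3.7 kcal/mol. The third comparison is this one: going from B3LYP-D3(BJ)/def2-SVP to ωB97X-D/def2-SVP//B3LYP-D3(BJ)/def2-SVP, in electronic energy in the gas phase, raises the barrier, counted from the separated molecules, by 4.4 kcal/mol.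

Where the step leads is the remaining question. The path ends with a reaction energy of -66.4 kcal/mol at ωB97M-V/def2-TZVP//B3LYP-D3(BJ)/def2-SVP in the gas phase, in electronic energy, between the minima at the two ends of the path. The geometry level has a reaction energy of -65.4 kcal/mol at B3LYP-D3(BJ)/def2-SVP in the gas phase, in electronic energy, between the minima at the two ends of the path. The step comes to a reaction energy of -67.2 kcal/mol at ωB97M-V/def2-TZVP//B3LYP-D3(BJ)/def2-SVP in the gas phase, in electronic energy, between the separate, relaxed molecules of the two sides. The blind forecast of -52.0 kcal/mol for the reaction energy in electronic energy between the separate, relaxed molecules of the two sides at ωB97M-V/def2-TZVP//B3LYP-D3(BJ)/def2-SVP in the gas phase came out 15.2 kcal/mol too high.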